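What lay before the forecaster was the drawn step, `[C-:5]#[O+:3].NC(=O)[C:1](=O)[NH2:6]>>NC(=O)[C:1](=O)[C:5](=[O:3])[NH2:6]`, with its list of changing bonds, its level of theory and its medium; the numbers of the calculation lay out of sight. Partner A is `[C-:5]#[O+:3]`, which bears O3 and C5, and partner B is `NC(=O)[C:1]([NH2:6])=O`, which bears C1 and N6. In the drawing, C1 carries a carbonyl oxygen, the neighbouring amide carbon and N6, and N6 bears two hydrogens. C5 is the carbon end of a triple bond to O3, with a formal negative charge on C5 and a formal positive charge on O3. On the right-hand side C5 stands between C1 and N6 and is doubly bonded to O3, which gives a chain of three carbonyl carbons capped by an amide nitrogen at each end. Two bonds form, C5-C1 and C5-N6, and one breaks, C1-N6.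

The forecaster reasoned that C5 could use its lone pair on C1 and a low-lying empty orbital on N6 in the same step. The forecaster expected N6 to be a poor leaving group, with its lone pair tied up in the carbonyl at C1. C1 should correspondingly be a weak electrophile. With no metal centre to organise the migration, the three-centre arrangement should force the bonds into a tight geometry with poor overlap. The forecaster judged an uncatalysed insertion of this kind to be intrinsically demanding. From these points the forecaster inferred a figure for the barrier above the encounter complex. The forecaster reasoned that trading a strong triple bond and the amide stabilisation for two ordinary single bonds should leave the overall energy close to neutral, but was mistaken to count that stabilisation as lost, since the new C5-N6 bond is itself an amide bond. A demanding barrier over such a step should place the transition state near the middle of the path. Both new bonds should be partly made at that point. The forecaster expected C5-C1 to be the shorter of the two, since the approach to C1 should lead the migration of N6.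

The calculation now takes over. For all that comes, energies are given in electronic energy at ωB97M-V/def2-TZVP//B3LYP-D3(BJ)/def2-SVP in the gas phase, unless something else is named, and a barrier is counted from the complex of the two partners. For the description of the bonds and atoms, the bond orders are of Wiberg's kind, in the IAO basis and the charges are IAO charges, at B3LYP-D3(BJ)/def2-SVP. The path has a single stage.

A first look at the two molecules goes to their frontier orbitals. Partner A has the HOMO of partner A at -10.3 eV at B3LYP-D3(BJ)/def2-SVP and the LUMO of partner A at -0.8 eV at B3LYP-D3(BJ)/def2-SVP. Partner B has the HOMO of partner B at -6.7 eV at B3LYP-D3(BJ)/def2-SVP and the LUMO of partner B at -1.0 eV at B3LYP-D3(BJ)/def2-SVP. Across the pair, the gap from the HOMO of partner A to the LUMO of partner B at B3LYP-D3(BJ)/def2-SVP, 9.3 eV, is larger than the gap from the HOMO of partner B to the LUMO of partner A at B3LYP-D3(BJ)/def2-SVP, 5.9 eV.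

The next question is what the climb costs each molecule. The electronic distortion energy of partner A at B3LYP-D3(BJ)/def2-SVP in the gas phase, 0.9 kcal/mol, is smaller than that of partner B, 35.7 kcal/mol. Distortion and interaction then combine in one balance: the 0.9 kcal/mol of electronic energy to distort partner A, the 35.7 kcal/mol of electronic energy to distort partner B and the electronic interaction energy of 19.9 kcal/mol between them add up to the barrier of 56.5 kcal/mol in electronic energy above the separated molecules at B3LYP-D3(BJ)/def2-SVP in the gas phase. The height of the step itself comes out as a barrier of 64.3 kcal/mol in electronic energy above the complex of the two partners at ωB97M-V/def2-TZVP//B3LYP-D3(BJ)/def2-SVP in the gas phase. The blind forecast of 55.0 kcal/mol for the barrier in electronic energy above the complex of the two partners at ωB97M-V/def2-TZVP//B3LYP-D3(BJ)/def2-SVP in the gas phase was 9.3 kcal/mol too low. The overall balance of the step is a 7.2 kcal/mol reaction energy in electronic energy between the minima at the two ends of the path at ωB97M-V/def2-TZVP//B3LYP-D3(BJ)/def2-SVP in the gas phase. At this level and between these minima, the step is more uphill than the forecaster's guess of close to neutral.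

The geometry of the saddle point comes next, beginning with the new carbon-carbon bond. The optimised structure has C5-C1 measuring 1.57 Å at the transition state. The forecast of 1.90 Å for C5-C1 was 0.33 Å too long. For comparison, the path ends with C5-C1 measuring 1.56 Å at the product end of the path.

The new carbon-nitrogen bond is the second length to examine. Here the structure shows C5-N6 measuring 1.78 Å at the transition state. The forecast of 2.00 Å for C5-N6 was 0.22 Å too long. The path ends with C5-N6 measuring 1.35 Å at the product end of the path.

The bond that breaks starts with C1-N6 measuring 1.34 Å at the reactant end of the path and stretches to C1-N6 measuring 1.60 Å at the transition state.

Charges on the reacting carbons give a further view of the step. The carbon of partner A goes from C5 with a charge of 0.16 e at the reactant end of the path to C5 with a charge of 0.40 e at the transition state. The carbonyl carbon of partner B goes from C1 with a charge of 0.38 e at the reactant end of the path to C1 with a charge of 0.31 e at the transition state. The migrating nitrogen goes from N6 with a charge of -0.45 e at the reactant end of the path to N6 with a charge of -0.47 e at the transition state.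

Bond orders give the remaining measure of how far the step has come. The three bonds that form or break appear as C5-C1 with a bond order of 0.78, C5-N6 with a bond order of 0.54 and C1-N6 with a bond order of 0.71. The fourth changing bond appears as C5-O3 with a bond order of 2.16. Measured against the whole change, C5-C1 has made 88% of its change in bond order. In the same terms, C5-N6 has made 43% of its change in bond order. For the bond that breaks, C1-N6 has made 45% of its change in bond order. On average the three forming and breaking bonds stand at 59% of their change in bond order. The calculation also assigns a synchronicity of 0.75 at the transition state. The blind forecast that the transition state would be central holds: the transition state is central.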